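Let us put the step on the board and read it slowly: `CC(C)(Cl)[C:7]#[CH:6].C[S:4][OH:2]>>CC(C)(Cl)[C:7](=[CH2:6])[S@@:4](C)=[O:2]`. C6 is the terminal carbon of the triple bond and carries one hydrogen. C7, at the other end of that triple bond, carries a carbon that bears a chlorine and two methyl groups. On the other partner, S4 carries a methyl group and O2, and O2 carries H2. Reading across the arrow, C6-H2 and C7-S4 are new bonds and O2-H2 breaks. C6-C7 is drawn triple on the left and double on the right, and S4-O2 goes from single to double.

The step drawn here, read from left to right, is a syn addition of a sulfenic acid to an alkyne over five centres, giving the vinyl sulfoxide.

So we have one saddle point to think about, and some questions to put to it. How high is the barrier? In which kind of energy are we counting? And from which starting point? We begin by fixing our convention. Unless something else is named, an energy here is an electronic energy at ωB97M-V/def2-TZVP on geometries from B3LYP-D3(BJ)/def2-SVP in the gas phase and a barrier is counted from the separated molecules.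

On that footing, the calculation gives this addition a barrier that comes to 12.8 kcal/mol in electronic energy above the separated molecules at ωB97M-V/def2-TZVP//B3LYP-D3(BJ)/def2-SVP in the gas phase. Let us now walk through the kinds of energy, one at a time, keeping the saddle point and the zero in place. The step next carries a barrier that comes to 11.3 kcal/mol in electronic energy with zero-point energy above the separated molecules at ωB97M-V/def2-TZVP//B3LYP-D3(BJ)/def2-SVP in the gas phase.

Enthalpy comes next, so let us say what we mean by it. The enthalpy of activation is the difference in enthalpy between the saddle point and the starting molecules, where enthalpy is the electronic energy with the zero-point energy, the thermal energy of translation, rotation and vibration, and the pressure-volume term.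

For this addition we write a barrier that comes to 10.6 kcal/mol in enthalpy above the separated molecules at ωB97M-V/def2-TZVP//B3LYP-D3(BJ)/def2-SVP in the gas phase. Now free energy. The step has a barrier that comes to 23.7 kcal/mol in free energy (harmonic, 1 atm) above the separated molecules at ωB97M-V/def2-TZVP//B3LYP-D3(BJ)/def2-SVP in the gas phase. Then we turn to the treatment of the low modes. Our addition now has a barrier that comes to 24.3 kcal/mol in free energy (low modes after Grimme, 1 atm) above the separated molecules at ωB97M-V/def2-TZVP//B3LYP-D3(BJ)/def2-SVP in the gas phase. What about the standard state? The step carries a barrier that comes to 22.4 kcal/mol in free energy (low modes after Grimme, 1 M) above the separated molecules at ωB97M-V/def2-TZVP//B3LYP-D3(BJ)/def2-SVP in the gas phase. Its harmonic counterpart is a barrier that comes to 21.8 kcal/mol in free energy (harmonic, 1 M) above the separated molecules at ωB97M-V/def2-TZVP//B3LYP-D3(BJ)/def2-SVP in the gas phase.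

These barriers all count from the separated molecules. What happens if we start from the two partners once they have met? The addition then has a barrier that comes to 19.1 kcal/mol in electronic energy above the complex of the two partners at ωB97M-V/def2-TZVP//B3LYP-D3(BJ)/def2-SVP in the gas phase. In free energy, the step has a barrier that comes to 17.9 kcal/mol in free energy (low modes after Grimme, 1 atm) above the complex of the two partners at ωB97M-V/def2-TZVP//B3LYP-D3(BJ)/def2-SVP in the gas phase.

Let us also ask how far apart the two starting points lie at the level of the geometries. Counted from the complex of the two partners the barrier in electronic energy at B3LYP-D3(BJ)/def2-SVP in the gas phase is 9.8 kcal/mol higher than counted from the separated molecules. The depth of the complex is no sharp number here: in a double-zeta basis close partners borrow each other's basis functions, and that lowers both the complex and the transition state by a few kcal/mol against the separated molecules.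

Where does the step lead? On the right of the arrow stands `[CH2:6]=[C:7]([S@@:4](C)=[O:2])C(C)(C)Cl`, in which C7 is bonded to S4, S4 carries O2 and the methyl group, and C6 carries the former H2.

The step has a reaction energy that comes to -16.3 kcal/mol in electronic energy between the minima at the two ends of the path at B3LYP-D3(BJ)/def2-SVP in the gas phase.

It also has a reaction energy that comes to -23.8 kcal/mol in electronic energy between the minima at the two ends of the path at ωB97M-V/def2-TZVP//B3LYP-D3(BJ)/def2-SVP in the gas phase.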